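`C[N@H+:5](c1ccccc1)[BH3-:1].O=[C:4]=[O:3]`

On the board, N5 carries a methyl group, a phenyl ring, H5 and the boron B1, with a formal plus charge on N5 and a formal minus charge on B1. B1 carries three hydrogens, and H1 is one of them. Facing this molecule stands carbon dioxide, with C4 between its two oxygens, one of them O3. We draw the step in full: `C[N@H+:5](c1ccccc1)[BH3-:1].O=[C:4]=[O:3]>>C[N:5](c1ccccc1)[BH2:1].O=[CH:4][OH:3]`.

The step drawn here, read from left to right, is a transfer of two hydrogens from an amine borane to carbon dioxide.

As drawn, H5-N5 breaks and B1-H1 breaks, while H5-O3 forms and H1-C4 forms. The forecaster pictured hydride from B1 and proton from N5 reaching C4 and O3 in one motion. The forecaster reasoned that carbon dioxide would be a weak hydride acceptor and that the linear molecule would pay for bending. It expected the barrier to stand above those for transfers to more electrophilic acceptors. For the overall energy, the forecaster reasoned that losing the hydrogens from the amine borane would be mildly downhill and that forming formic acid would be roughly thermoneutral. It expected the phenyl ring on N5 to weaken the adduct and to tip the sum further downhill.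

Before we write any energy, we fix the convention: unless something else is named, barriers are counted from the separated molecules and given in electronic energy, in the gas phase, at ωB97M-V/def2-TZVP//B3LYP-D3(BJ)/def2-SVP. The calculation gives a barrier that comes to 22.9 kcal/mol above the separated molecules, in electronic energy at ωB97M-V/def2-TZVP//B3LYP-D3(BJ)/def2-SVP in the gas phase. The blind forecast of 32.0 kcal/mol for the barrier in electronic energy above the separated molecules at ωB97M-V/def2-TZVP//B3LYP-D3(BJ)/def2-SVP in the gas phase was 9.1 kcal/mol too high.

Now we walk through the kinds of energy. Zero-point energy is the vibrational energy that a molecule keeps even at absolute zero. Including it, we write a barrier that comes to 21.0 kcal/mol above the separated molecules, in electronic energy with zero-point energy at ωB97M-V/def2-TZVP//B3LYP-D3(BJ)/def2-SVP in the gas phase. Enthalpy comes next, with a barrier that comes to 20.5 kcal/mol above the separated molecules, in enthalpy at ωB97M-V/def2-TZVP//B3LYP-D3(BJ)/def2-SVP in the gas phase. Turning to free energy, we arrive at a barrier that comes to 30.9 kcal/mol above the separated molecules, in free energy (harmonic, 1 atm) at ωB97M-V/def2-TZVP//B3LYP-D3(BJ)/def2-SVP in the gas phase. A separate treatment of the low modes brings us to a barrier that comes to 31.5 kcal/mol above the separated molecules, in free energy (low modes after Grimme, 1 atm) at ωB97M-V/def2-TZVP//B3LYP-D3(BJ)/def2-SVP in the gas phase. Then we change the standard state, and the board reads a barrier that comes to 29.0 kcal/mol above the separated molecules, in free energy (harmonic, 1 M) at ωB97M-V/def2-TZVP//B3LYP-D3(BJ)/def2-SVP in the gas phase. Both changes at once bring a barrier that comes to 29.6 kcal/mol above the separated molecules, in free energy (low modes after Grimme, 1 M) at ωB97M-V/def2-TZVP//B3LYP-D3(BJ)/def2-SVP in the gas phase.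

What about the starting point of the count? The two partners meet in a complex at the reactant end of the path, and that minimum offers a second zero. From there we write a barrier that comes to 28.6 kcal/mol above the complex of the two partners, in electronic energy at ωB97M-V/def2-TZVP//B3LYP-D3(BJ)/def2-SVP in the gas phase. In free energy, that zero gives a barrier that comes to 27.0 kcal/mol above the complex of the two partners, in free energy (low modes after Grimme, 1 M) at ωB97M-V/def2-TZVP//B3LYP-D3(BJ)/def2-SVP in the gas phase. How far apart do the two zeros lie? Counted from the complex of the two partners the barrier in electronic energy at B3LYP-D3(BJ)/def2-SVP in the gas phase is 7.7 kcal/mol higher than counted from the separated molecules. Keep basis-set superposition in mind: with a double-zeta basis, partners that sit close use each other's basis functions, so the complex and the saddle point both come out a few kcal/mol too low relative to the separated molecules.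

Now we turn to where the step leads. The step has a reaction energy of -1.2 kcal/mol between the separate, relaxed molecules of the two sides, in electronic energy at ωB97M-V/def2-TZVP//B3LYP-D3(BJ)/def2-SVP in the gas phase. The blind forecast of -9.0 kcal/mol for the reaction energy in electronic energy between the separate, relaxed molecules of the two sides at ωB97M-V/def2-TZVP//B3LYP-D3(BJ)/def2-SVP in the gas phase was 7.8 kcal/mol too low. The path has a reaction energy of 2.6 kcal/mol between the minima at the two ends of the path, in electronic energy at ωB97M-V/def2-TZVP//B3LYP-D3(BJ)/def2-SVP in the gas phase. We also note a reaction energy of 2.0 kcal/mol between the minima at the two ends of the path, in electronic energy at B3LYP-D3(BJ)/def2-SVP in the gas phase.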